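Reading `CS[C:7]([O:4][CH2:5][C:8](C1CC1)=[CH2:2])=[S:9]>>CS[C:7](=[O:4])[S:9][CH2:2][C:8](C1CC1)=[CH2:5]` as drawn, C8, the middle carbon of the allylic unit, bears a cyclopropyl ring, and its two neighbours are the methylene carbons C5 and C2. C5 is bonded to O4 and joined to C8 by a single bond; C2 is a methylene end, doubly bonded to C8. O4 links C5 to C7, and C7 carries a methylsulfanyl group and the doubly bonded S9. The step drawn here, read from left to right, is a concerted [3,3] rearrangement of an O-allylic thiono compound to the S-allylic thiolo compound. The step joins the two ends of the chain that runs from S9 through C7, O4, C5 and C8 to C2: S9-C2 forms and O4-C5 breaks. C7-O4 rises to a double bond and S9-C7 drops to a single bond. In the allylic unit, C5-C8 rises to a double bond and C8-C2 drops to a single bond. At the saddle point the reacting atoms form a ring of six atoms, a chair. The product has a carbonyl at C7, which now bears S9 as a singly bonded sulfur beside the methylsulfanyl group; S9 carries the methylene C2, and C5 is the new methylene end on C8. Counted from the reactant at its lowest located minimum: electronic energies, gas phase, geometries from B3LYP-D3(BJ)/def2-SVP throughout. The barrier of this step: 23.8 kcal/mol at B3LYP-D3(BJ)/def2-SVP; 29.7 kcal/mol at ωB97M-V/def2-TZVP; the move, +5.9 kcal/mol. For that change the class's median is +5.1 kcal/mol over 201 steps computed alike; eight of ten lie between +4.1 kcal/mol and +5.8 kcal/mol; this step lies over the upper end of that span. The barrier at ωB97M-V/def2-TZVP of a next step computed alike is estimated by its barrier at B3LYP-D3(BJ)/def2-SVP with the class's median added, give or take 1.0 kcal/mol: in the class itself that held for eight of ten or more of the steps. Left as it stands, this step's 23.8 kcal/mol at B3LYP-D3(BJ)/def2-SVP lies 5.9 kcal/mol from its barrier at ωB97M-V/def2-TZVP; adding the median gives 28.9 kcal/mol and leaves 0.8 kcal/mol: within the allowance; that allowance is the span's longer side from the median: a step can lie beyond the end nearer the median and within the allowance. This step is one of the 201 steps counted.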